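How high does the barrier lie, you ask? Take the drawing before any energy, the trifluoroacetyl amide of pteroic acid: `Nc1nc(O)c2nc([CH2:2][N:7]([c:1]3ccc(C(=O)O)c[cH:6]3)[C:4](=[O:3])[C:5](F)(F)F)cnc2n1`. The energies and geometries were obtained with a neural network potential, OrbMol v2. Begin at N7, the nitrogen in the middle of the drawing. It holds C4 of the carbonyl, C2 of a methylene link, and C1 of a benzene ring. From C2 the chain runs out to the pteridine, a fused ring system that carries an amino group and a hydroxyl group. The benzene ring carries a carboxylic acid opposite C1, and C6 is one of the ring carbons beside C1. C4 holds O3 and C5, and C5 is the carbon of the trifluoromethyl group. What happens here is a turn about the carbon-nitrogen bond in an N-aryl amide. On one end of C4-N7 sit O3 and C5; on the other sit C2 and C1. Keep your eye on C2 and C1 throughout.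

The drawing serves for the start and the end alike, and it leaves several things open. Which neighbour of N7 faces O3 at each end? What happens to the C4-N7 bond as it turns? Does the nitrogen keep its shape at the top? Does the benzene ring hold still meanwhile? And what does the whole trip cost?

Take the neighbours of N7 first. At the outset C2 stands on the side of O3, and at the finish C1 does. The torsion O3-C4-N7-C2 runs from about 0° through 84° at the top to about -175°. The dihedral angle O3-C4-N7-C1 runs from about -170° through -81° at the top to about 0°. At the top C2 and C1 straddle the carbonyl plane and lean toward O3.

Next come the bonds around the carbonyl. At the outset C4-N7 is 1.36 Å, at the top 1.42 Å, at the finish 1.36 Å. At the top C4-O3 stands at 1.19 Å; it is 1.21 Å at the outset and 1.21 Å at the finish. C4-C5 is 1.55 Å at all three points. At the outset the angle sum at N7 is 359°, at the top about 360°, at the finish 360°.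

Now look over at the benzene ring. N7-C1 turns as well on the way. At the top the departure from flat about N7-C1 comes to about 15°; it is about 80° at the outset and about 45° at the finish.

That leaves the energy, the answer to your question. Counting starts at the first minimum, with gas-phase electronic energy, if nothing else is said. The path crosses a saddle point 14.8 kcal/mol above the start in electronic energy, and the same crossing carries a free energy barrier of 14.8 kcal/mol at 298 K (Grimme's treatment of low modes). The path began from a single starting conformer. The end lies 2.3 kcal/mol above the start in electronic energy, which leaves a barrier of 12.5 kcal/mol in electronic energy for the way back. The potential was trained to match ωB97M-V in def2-TZVPD. The free energy of the step at 298 K comes to 2.3 kcal/mol. Just one of the two paths over the top was calculated.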